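`C=C/[CH:2]=[N+:6](/C)[O-:8].c1coc(C[C:7]#[CH:3])n1>>C=C[C@H:2]1[N:6](C)[O:8][C:7](Cc2ncco2)=[CH:3]1`

`C/[CH:2]=[N+:6](/C)[O-:8].c1coc(C[C:7]#[CH:3])n1>>C[C@@H:2]1[N:6](C)[O:8][C:7](Cc2ncco2)=[CH:3]1`

Read from left to right, both reactions drawn here are of one class: each is a 1,3-dipolar cycloaddition of a nitrone to an alkyne.

The alkyne is the same molecule in the vinyl member and the methyl member: C3 is its terminal carbon and carries hydrogen, while C7, the inner carbon, carries a methylene link to an oxazole ring, attached at the ring carbon between oxygen and nitrogen. The nitrone has the same core in both members: C2 is double-bonded to N6, and N6 carries a positive charge, a methyl group and O8, which carries a negative charge. Two bonds form in both reactions, C2-C3 and O8-C7. C2-N6 drops to a single bond, C3-C7 is a triple bond in the alkyne and a double bond in the product, and no bond breaks as drawn. The one group that is changed sits on C2, an atom that gains a bond: a vinyl group in the vinyl member, a methyl group in the methyl member. Each product contains a five-membered ring of C2, C3, C7, O8 and N6. The methyl group on N6 and the oxazole-bearing methylene on C7 stay in place, and C2 bears the varied group.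

Either member's barrier starts from the separated molecules; the barriers are told at B3LYP-D3(BJ)/def2-SVP, in the gas phase, all of them; which barrier is the lower is said only for gaps over 1.0 kcal/mol; both kinds of energy rest on the geometries computed at B3LYP-D3(BJ)/def2-SVP, and the harmonic frequencies are computed there too; a free energy here means 298.15 K and an ideal gas at 1 atm for every molecule; at the saddle point the two molecules move as one: of two molecules' translation and rotation only one molecule's is left, and the free energy counts that loss where the electronic energy does not.

The vinyl member's barrier stands at 9.5 kcal/mol and the methyl member's at 6.2 kcal/mol in electronic energy; the gap is 3.3 kcal/mol, and the lower barrier is the methyl member's.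

In free energy, the vinyl member has a barrier of 22.9 kcal/mol and the methyl member one of 20.9 kcal/mol; the methyl member's is the lower by 2.0 kcal/mol.

From electronic energy to free energy the vinyl member's barrier moves by +13.4 kcal/mol and the methyl member's by +14.7 kcal/mol; the gap, the methyl member's barrier less the vinyl member's, goes from -3.3 kcal/mol to -2.0 kcal/mol: a move of 1.3 kcal/mol.

With 264 pairs of 272 reactions of this class counted, a gap moves by 0.5 kcal/mol in the median where a barrier moves by 13.4 kcal/mol (sizes alone), and by 0.9 kcal/mol or less in eight pairs of ten; where the gap is called in electronic energy, in 181 pairs, the order holds in free energy in 162, turns in none and is too close to call in 19; the count holds this pair too.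

Turning to a further pair of the class, the gap in electronic energy carries over to free energy as it is, within 0.9 kcal/mol in eight cases of ten; against a gap's 0.5 kcal/mol, a barrier's own median move is 13.4 kcal/mol: twice as much or more; the 0.9 kcal/mol comes from the spread of the gaps' moves and holds nothing of the error of the harmonic treatment.

Here the gap moves by 1.3 kcal/mol and so lies beyond the 0.9 kcal/mol that eight of ten keep; the methyl member has the lower barrier in electronic energy and in free energy alike: the order holds.

How often such an estimate holds was counted on some computed cases of the class; for further cases it may hold less often.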